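`CC(=O)O[C:6]([CH:7]=[CH2:5])=[CH2:4].NC(=O)[CH:8]=[CH2:3]>>CC(=O)O[C:6]1=[CH:7][CH2:5][CH2:3][C@@H:8](C(N)=O)[CH2:4]1`

`C[C:6]([CH:7]=[CH2:5])=[CH2:4].NC(=O)[CH:8]=[CH2:3]>>C[C:6]1=[CH:7][CH2:5][CH2:3][C@H:8](C(N)=O)[CH2:4]1`

The pair shown is made of two reactions of a single class: from left to right as drawn, a Diels-Alder reaction each time.

The two reactions differ at one position: C6 carries an acetoxy group in the acetoxy member and a methyl group in the methyl member. On the left-hand side of each reaction stand two molecules. One is a chain of four carbons, running C4, C6, C7, C5, with double bonds C6-C4 and C5-C7 and the varied group on C6. The other is an alkene with the double bond C3-C8 and a carbamoyl group on C8. On the right-hand side stands one molecule with a six-membered ring, running C6, C7, C5, C3, C8, C4. It has two bonds that the left-hand side lacks: C5-C3 and C4-C8 are new bonds. No pair of atoms bonded on the left is parted on the right, in either member. C6-C4, C5-C7 and C3-C8 each drop to a single bond, and C7-C6 rises to a double bond. The varied group sits on C6 on both sides, an atom whose bonds to C4 and C7 change. C6 is next to C4, which carries the new bond C4-C8.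

One definition serves both members: right-hand side less left-hand side, taken between the separate, relaxed molecules of the two sides; structures are not part of the comparison: reactants and products are those of B3LYP-D3(BJ)/def2-SVP, and so are the harmonic frequencies; neither the level nor the medium changes: each number is a reaction energy at B3LYP-D3(BJ)/def2-SVP in the gas phase; lower means more negative or less positive, and a lower member is named only where the two differ by more than 1.0 kcal/mol; the conditions behind a free energy are an ideal gas at 1 atm for each molecule, and 298.15 K; two molecules end as one in both reactions: translation and rotation are given up for vibration, a loss of entropy that the free energy counts and the electronic energy does not.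

In electronic energy the reaction energy of the acetoxy member is -53.3 kcal/mol and that of the methyl member -46.9 kcal/mol: a difference of 6.4 kcal/mol, and the acetoxy member lies lower.

The acetoxy member's reaction energy in free energy amounts to -32.1 kcal/mol, the methyl member's to -28.5 kcal/mol; the acetoxy member's reaction energy is the lower of the two, by 3.6 kcal/mol.

The difference, the methyl member's reaction energy less the acetoxy member's, is what a formal exchange would cost or give: the methyl member's reaction forwards together with the acetoxy member's backwards.

The acetoxy member's reaction energy shifts by +21.2 kcal/mol between electronic energy and free energy; the methyl member's shifts by +18.4 kcal/mol; the difference reads +6.4 kcal/mol in electronic energy and +3.6 kcal/mol in free energy and so changes by 2.8 kcal/mol.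

For this class the count runs over 3,577 pairs, which draw on 3,821 reactions: a pair's difference changes by a median of 0.4 kcal/mol, against 18.9 kcal/mol for a reaction energy alone, both as sizes; in eight pairs out of ten the change is 0.8 kcal/mol or less; 2,301 pairs can be ranked in electronic energy, and in free energy the ranking is unchanged in 2,071, reversed in none and lost, as too close, in 230; that count includes this pair.

In the case of one more pair from this class, no correction is applied: the difference in electronic energy is taken over in free energy, and eight times out of ten that misses by 0.8 kcal/mol or less; the lower member stays the lower in 2,071 of 2,301 pairs that can be ranked; single reaction energies are shifted at least twice as much, 18.9 kcal/mol against 0.4 kcal/mol in the median; whether the harmonic treatment is right in itself, these counts do not say.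

The rule, applied to this pair, misses by 2.8 kcal/mol, outside the 0.8 kcal/mol allowed; and the acetoxy member keeps the lower reaction energy from electronic energy to free energy.

How often such an estimate holds was counted on some computed cases of the class; for further cases it may hold less often.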